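`O=c1c2ccc(O)c(CN3CCCC3)c2[o:1][c:2](-[c:6]2[c:4]([Cl:3])c(Cl)cc[cH:7]2)[c:9]1[OH:8]`

We start at C2-C6, the single bond that carries the whole motion: `O=c1c2ccc(O)c(CN3CCCC3)c2[o:1][c:2](-[c:6]2[c:4]([Cl:3])c(Cl)cc[cH:7]2)[c:9]1[OH:8]`. The coordinates and energies were computed with a neural network potential named OrbMol v2. On one side of that bond we find C2 inside a six-membered ring, together with O1, C9 and a ketone carbon; this ring is fused to a benzene ring that bears a hydroxy group and, on a methylene link, a pyrrolidine ring attached through its nitrogen. On the other side C6 belongs to a benzene ring carrying a pair of neighbouring chlorine atoms. No bond forms or breaks: this is a turn about the bond that joins two aromatic rings, through the flat form. Of the four atoms beside the axis, O1 is bare, C9 bears a hydroxy group, C7 bears a hydrogen and C4 bears a chlorine.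

The drawing leaves several questions on the board. How far from a common plane do the rings sit at rest? Which atoms go past which as they cross it, C9 by C7 or C9 by C4? As the hydroxy side comes through, how near does O8 get to H7, and what does the other side meet? Does the axis stretch, or the angle at C2 open, to make room? And how tall is the climb?

We leave the pyrrolidine arm and the ketone out of our sketch from here on, and watch the atoms around the axis. Let us take the shape first. At the saddle point the twist of one ring against the other comes to 0°; it is about 55° at the start and about 55° at the end. At the transition state C9 faces C7 and O1 faces C4, and the dihedral angle C9-C2-C6-C4 measures 180° in the transition structure. At the transition state, where C9 meets C7, O8···H7 is down to 1.95 Å. Where O1 passes C4, the nearest approach is O1···Cl3 at 2.78 Å. At the start C2-C6 is 1.48 Å, at the saddle point 1.49 Å, at the end 1.48 Å. The angle C9-C2-C6 reads 126° at the transition state, against 125° at the start and 125° at the end.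

The potential was trained to match ωB97M-V/def2-TZVPD. Now we turn to the energies on the board. Barriers start from the first minimum, in gas-phase electronic energy. Going over, the molecule makes a climb of 8.0 kcal/mol to the saddle point. A single initial conformer lies behind the barrier. End minus start is 0.6 kcal/mol, too little to call one the lower. Our walk covers a single route through the plane. A second flat form, C9 beside C4, was left out.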